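`C[C@H:1]1[N:7]=[N:5][CH2:2][CH:9]=[C:8]1F>>C/[CH:1]=[C:8](/F)[CH:9]=[CH2:2].[N:7]#[N:5]`

`C[Si](C)(C)C[C:8]1=[CH:9][CH2:2][N:5]=[N:7][C@H:1]1C>>C[Si](C)(C)C/[C:8](=[CH:1]/C)[CH:9]=[CH2:2].[N:7]#[N:5]`

The pair shown is made of two reactions of a single class: from left to right as drawn, a retro-Diels-Alder loss of dinitrogen from a 3,6-dihydropyridazine to a diene each time.

The fluoro member and the (trimethylsilyl)methyl member share one kind of left-hand side: a single molecule, a six-membered ring that holds two adjacent nitrogen atoms. Its atoms run C1, N7, N5, C2, C9, C8 and back to C1. The right-hand side of each reaction holds two molecules, an open-chain diene and dinitrogen. In both reactions C1-N7 and C2-N5 break, so the ring is open and N5 and N7 stand apart from the carbon chain. N5-N7, a double bond on the left-hand side, is a triple bond on the right-hand side. C1-C8 and C9-C2 rise to double bonds, and C8-C9 drops to a single bond, so the chain C1, C8, C9, C2 carries the two double bonds of the diene. The one group that is changed stands on C8: a fluorine atom in the fluoro member, and a (trimethylsilyl)methyl group, joined through its methylene carbon, in the (trimethylsilyl)methyl member. C8 is itself an atom whose bonds change, and its neighbour C1 is one end of C1-N7. On the right-hand side the group stands on the same atom, an inner carbon of the diene.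

One definition serves both members: right-hand side less left-hand side, taken between the separate, relaxed molecules of the two sides; lower means more negative or less positive, and a lower member is named only where the two differ by more than 1.0 kcal/mol; what is compared throughout is the reaction energy at B3LYP-D3(BJ)/def2-SVP in the gas phase; the four numbers rest on the structures optimised at B3LYP-D3(BJ)/def2-SVP, on which the harmonic frequencies are computed at the same level; free energy is meant at 298.15 K, with each molecule as an ideal gas at 1 atm; where one molecule becomes two, vibration is traded for the free motion of a further molecule, and the entropy so gained puts the reaction energy in free energy below the electronic one.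

In electronic energy, -33.8 kcal/mol is computed as the reaction energy of the fluoro member, -29.3 kcal/mol as that of the (trimethylsilyl)methyl member: the fluoro member is lower in reaction energy by 4.5 kcal/mol.

Taken in free energy, the reaction energy is -48.6 kcal/mol in the fluoro member's case and -45.0 kcal/mol in the (trimethylsilyl)methyl member's; the two differ by 3.6 kcal/mol, with the fluoro member the lower.

On paper, the (trimethylsilyl)methyl member's reaction forwards and the fluoro member's backwards add up to an exchange, whose energy is the (trimethylsilyl)methyl member's reaction energy less the fluoro member's.

On going from electronic energy to free energy the reaction energy of the fluoro member shifts by -14.8 kcal/mol, the one of the (trimethylsilyl)methyl member by -15.7 kcal/mol; the difference was +4.5 kcal/mol and becomes +3.6 kcal/mol: a change of 0.9 kcal/mol.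

From 253 reactions of this class 315 pairs were formed and counted: signs aside, the median is 14.8 kcal/mol for a reaction energy's shift and 0.4 kcal/mol for a difference's change, and 0.8 kcal/mol bounds the change in eight pairs out of ten; a lower member can be named in electronic energy in 240 pairs: in free energy the same member is lower in 216, the other in none, and the call is too close in 24; this pair was itself counted.

If a further pair from the class is to be judged, the difference in free energy can be put equal to the one in electronic energy, a rule that is off by 0.8 kcal/mol or less eight times out of ten; the lower member stays the lower in 216 of 240 pairs that can be ranked; one reaction energy alone shifts by 14.8 kcal/mol in the median, at least double the 0.4 kcal/mol of a difference; agreement between the two settings is counted; the accuracy of the harmonic treatment is a separate matter.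

Carried over unchanged, this pair's difference would be off by 0.9 kcal/mol, outside the 0.8 kcal/mol allowed; the fluoro member stays the lower member, in electronic energy and in free energy.

How often such an estimate holds was counted on some computed cases of the class; for further cases it may hold less often.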